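Read the groups off the drawing: one carbon carries two methyl groups and a terminal alkyne, and the nitrogen bonded to it carries one hydrogen and an acetyl group, as you see in `C#[C:6][C:1](C)(C)[NH:8][C:7](C)=O>>C[C:1](C)=[NH:8].C#[C:6][C:7](C)=O`. Sorted by what happens to the bonds, this step stands with steps that start from one molecule, from two public data sets, recomputed alike, in which likewise a carbon-carbon bond forms, a carbon-carbon bond breaks, a carbon-nitrogen bond breaks and a carbon-nitrogen single bond becomes a double bond. Membership goes by the changing bonds and by which of them share an atom, not by what else the molecule bears; the largest member has 10 non-hydrogen atoms. What are you looking at? The reactant `C#[C:6][C:1](C)(C)[NH:8][C:7](C)=O` is a secondary amide, with C7 as its carbonyl carbon and N8 as its nitrogen. C1 is the quaternary carbon on N8, and C6 is the inner alkyne carbon on C1. Which bonds change? C1-C6 breaks, N8-C7 breaks, and C7-C6 forms as a new bond between the alkyne carbon and the carbonyl carbon. Where do the reacting atoms meet? At the saddle point C1, C6, C7 and N8 form a ring of four atoms. And what do you get? One product is the imine `C[C:1](C)=[NH:8]`. There C1-N8 rises to a double bond, with C1 bearing two methyl groups and N8 bearing one hydrogen. The other product is the ketone `C#[C:6][C:7](C)=O`, in which C7 bears its oxygen and a methyl group and holds the alkyne through C6. Both barriers are electronic energies in the gas phase, counted from the minimum at the reactant end of the path, on geometries from B3LYP-D3(BJ)/def2-SVP. At B3LYP-D3(BJ)/def2-SVP this step's barrier is 79.5 kcal/mol, at ωB97M-V/def2-TZVP 82.0 kcal/mol: a move by +2.5 kcal/mol. Its class, 162 steps computed alike, has a median of +2.0 kcal/mol for that change, with eight of ten from -2.4 kcal/mol to +4.5 kcal/mol: this step lies inside that span. The class moves by +2.0 kcal/mol in the median, by less than its allowance; on a single step the median may help or not; what carries over to a next step computed alike is the barrier at B3LYP-D3(BJ)/def2-SVP plus the class's median, with an allowance of 4.4 kcal/mol, as an estimate of the barrier at ωB97M-V/def2-TZVP: of the steps counted, eight of ten or more bear that out. If nothing is added, this step's barrier at B3LYP-D3(BJ)/def2-SVP is 2.5 kcal/mol off the one at ωB97M-V/def2-TZVP; adding the median gives 81.5 kcal/mol and leaves 0.5 kcal/mol: within the allowance. This step is one of the 162 steps counted.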